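`Clc1ccc([C:9]2=[CH:6][C:7](=[O:8])[C:10](=[O:2])[O:4]2)cc1`

How far does changing the group on C9 from 4-chlorophenyl to difluoromethyl alter the loss of carbon monoxide from the ring of the reactant, and what at the transition state goes with that change?

The 4-chlorophenyl reactant, `O=C1C=C(c2ccc(Cl)cc2)OC1=O`, and the difluoromethyl reactant, `O=C1C=C(C(F)F)OC1=O`, are both five-membered rings with one ring oxygen and two neighbouring carbonyl groups. The reactions differ in that one group alone: `Clc1ccc([C:9]2=[CH:6][C:7](=[O:8])[C:10](=[O:2])[O:4]2)cc1>>Clc1ccc([C:9]([CH:6]=[C:7]=[O:8])=[O:4])cc1.[C-:10]#[O+:2]` and `FC(F)[C:9]1=[CH:6][C:7](=[O:8])[C:10](=[O:2])[O:4]1>>FC(F)[C:9]([CH:6]=[C:7]=[O:8])=[O:4].[C-:10]#[O+:2]`. In each, C10 leaves the ring with O2 as carbon monoxide: O4-C10 breaks and C10-C7 breaks. In the open chain that remains, C6-C9 drops to a single bond, O4-C9 rises to a double bond and C7-C6 rises to a double bond; in the carbon monoxide, C10-O2 rises to a triple bond.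

The varied group sits on C9. Neither breaking bond ends on C9, yet C9 is bonded to O4, one end of O4-C10, and is joined through C6 to C7, one end of C10-C7. How high is the barrier in each member? Does O4-C10, one atom from the group's carbon, differ at the transition state, or C10-C7, one atom further off, or both? Where does the step end?

Energies come first. Barriers are counted from the reactant at its lowest located minimum; unless something else is named they are given in electronic energy, in the gas phase, at ωB97M-V/def2-TZVP//B3LYP-D3(BJ)/def2-SVP. Within this pair, going from the difluoromethyl member to the 4-chlorophenyl member raises the barrier in electronic energy above the reactant at its lowest located minimum at ωB97M-V/def2-TZVP//B3LYP-D3(BJ)/def2-SVP in the gas phase by 3.2 kcal/mol, from 24.6 kcal/mol to 27.8 kcal/mol.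

Attention now passes to each transition state, bond by bond. By bond order is meant the Wiberg bond order in the IAO basis, at B3LYP-D3(BJ)/def2-SVP. O4 is bonded directly to C9. The next bond to ask about is O4-C10, with C10-C7 beside it. The optimised structure of the 4-chlorophenyl member has 2.07 Å for O4-C10 and 2.08 Å for C10-C7 at the transition state of the 4-chlorophenyl member. That of the difluoromethyl member has 2.07 Å for O4-C10 and 2.01 Å for C10-C7 at the transition state of the difluoromethyl member. Set side by side, the two members are about the same in the O4-C10 distance and the mean share of their change in bond order that the two breaking bonds have made, all at the transition state.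

What of C10-C7, reached from C9 through C6? For that bond, C10-C7 at the transition state of the 4-chlorophenyl member, 2.08 Å, is longer than that bond at the transition state of the difluoromethyl member, 2.01 Å.

Which of the two breaking bonds has come further in each member? The calculation finds that at the transition state of the 4-chlorophenyl member, O4-C10 is further along than C10-C7, and O4-C10 is further along than C10-C7 at the transition state of the difluoromethyl member. How evenly do the two bonds change? The synchronicity at the transition state of the 4-chlorophenyl member, 0.88, is larger than that at the transition state of the difluoromethyl member, 0.82. And how far along the path do the saddle points stand? The transition state is late in both members.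

Where does each reaction end, with the ring gone and carbon monoxide separated from the rest? The reaction energy in electronic energy between the separate, relaxed molecules of the two sides at ωB97M-V/def2-TZVP//B3LYP-D3(BJ)/def2-SVP in the gas phase for the difluoromethyl member, 9.9 kcal/mol, is lower than that for the 4-chlorophenyl member, 14.0 kcal/mol.

Does the C10-C7 distance at the transition state go with the barrier in this pair?

In this pair the lower barrier in electronic energy above the reactant at its lowest located minimum at ωB97M-V/def2-TZVP//B3LYP-D3(BJ)/def2-SVP in the gas phase goes with the shorter C10-C7 distance at the transition state.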